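In `O=c1o[cH:2][cH:7][cH:5][c:9]1Cl`, C9 carries the chlorine and is bonded to the ring's carbonyl carbon, while C2 carries a hydrogen and is bonded to the ring oxygen. Between them lie C5 and C7, each with a hydrogen. In `CS[C:3]#[C:8]C`, C3 carries the methylthio group and C8 a methyl group. The reaction as drawn is `O=c1o[cH:2][cH:7][cH:5][c:9]1Cl.CS[C:3]#[C:8]C>>CS[C:3]1=[C:8](C)[C@H:2]2OC(=O)[C@:9]1(Cl)[CH:5]=[CH:7]2`. As drawn, from left to right, this step is a Diels-Alder reaction of a 2-pyrone with an alkyne.

Two bonds form, C9-C3 and C2-C8, and none breaks. The triple bond C3-C8 drops to a double bond, C2-C7 and C5-C9 drop to single bonds, and C5-C7 rises to a double bond. A new ring of six atoms closes through C9, C5, C7, C2, C8 and C3, and the ring oxygen and the carbonyl carbon stay as a bridge from C2 to C9.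

From the structures one would expect the ring carbonyl to make C2 the most electrophilic end of the diene. The methylthio group on C3 should push electron density onto C8, and that should make C8 the nucleophilic end. The forecaster concluded that C2-C8 would form ahead of C9-C3.

A thioether should be only a moderate donor, so the forecaster expected one concerted stage through a single transition state. The forecaster judged that both bonds would be appreciably advanced at that point, and it expected the transition state to be central. The pyrone ring would have to give up its delocalisation and the alkyne would have to bend. The forecaster reasoned that both would add to the barrier.

What follows is electronic energy at B3LYP-D3(BJ)/def2-SVP in the gas phase wherever nothing else is named, with each barrier counted from the complex of the two partners. The bond orders are of Wiberg's kind, in the IAO basis.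

How long are C9-C3 and C2-C8 near the start of the stretch? 1% into the stretch of the path in which the bonds change, the electronic energy at B3LYP-D3(BJ)/def2-SVP in the gas phase stands at 14.4 kcal/mol above the complex of the two partners; C9-C3 is 2.92 Å long (bond order 0.03), C2-C8 is 2.51 Å long (0.08).

Where does the transition state lie? The transition state comes at 32% of the stretch of the path in which the bonds change. The atoms to watch there are C2, C8, C9 and C3. 32% into the stretch of the path in which the bonds change, the electronic energy at B3LYP-D3(BJ)/def2-SVP in the gas phase stands at 24.7 kcal/mol above the complex of the two partners; C9-C3 is 2.67 Å long (bond order 0.16), C2-C8 is 2.00 Å long (0.46). The blind forecast that the transition state would be central does not hold: judged by how far the bond changes have come at the transition state, 32% on average (under 40% early, over 60% late), the transition state is early; the per cent of the stretch says where it lies on the way, which is another measure.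

Do the two new bonds change together or one after the other? The blind forecast that C2-C8 would change before C9-C3 along the path holds: along the path C9-C3 lags behind C2-C8. Each new bond has its own place on the stretch. C2-C8 is half changed at 33% of the stretch of the path in which the bonds change; C9-C3 is half changed at 65% of that stretch.

How many stages does the path run in? The blind forecast that the path would run in one stage holds: the path runs in one stage.

How high is the barrier? The calculation arrives at a barrier in electronic energy above the complex of the two partners at ωB97M-V/def2-TZVP//B3LYP-D3(BJ)/def2-SVP in the gas phase that comes to 28.8 kcal/mol. The profile along the path itself stands at a barrier in electronic energy above the complex of the two partners at B3LYP-D3(BJ)/def2-SVP in the gas phase that comes to 24.7 kcal/mol. The blind forecast of 27.0 kcal/mol for the barrier in electronic energy above the complex of the two partners at B3LYP-D3(BJ)/def2-SVP in the gas phase came out 2.3 kcal/mol too high.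

And beyond it? The point at 32% of the stretch of the path in which the bonds change is not the path's end: its energy stands 50.1 kcal/mol above the minimum at the product end of the path. The step then comes out with a -25.4 kcal/mol reaction energy in electronic energy between the minima at the two ends of the path at B3LYP-D3(BJ)/def2-SVP in the gas phase.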